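Bonds to make and break, with labels as in `[H]/[N:4]=[N+:7](/[C:6](N)=O)[CH2-:1]>>[H]/[N:4]=[N:7]\[CH2:1][C:6](N)=O`: C1-C6 to make, C6-N7 to break. The bonds that change in this step: a carbon-carbon bond forms and a carbon-nitrogen bond breaks; the members of its class, steps that start from one molecule, drawn from a public data set and recomputed here, share this pattern. Membership goes by the changing bonds and by which of them share an atom, not by what else the molecule bears; the largest member has 10 non-hydrogen atoms.

Notes on the drawing. The reactant is a single open-chain molecule with formal charges on two neighbouring atoms: N7 bears the positive charge, and C1, a methylene end, bears the negative one. N7 is bonded to three heavy atoms: C1, C6 and, by a double bond, N4. N4 bears one hydrogen. The drawing puts C1 on the same side of that double bond as this hydrogen, and C6 on the opposite side. C6 is the carbon of a primary amide group: it bears a doubly bonded oxygen and an amino group, and C6-N7 links it to the rest of the molecule. In this step the amide group changes its point of attachment from N7 to C1. At the saddle point C1, C6 and N7 form a three-membered ring, and N4 lies outside it. The product is neutral throughout: C1-C6 is the new bond, C1 bears N7, C6 and two hydrogens, and N7 bears C1 and its double bond to N4.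

In this class one molecule passes through the saddle point; its barriers here are measured from the minimum at the reactant end of the path, at B3LYP-D3(BJ)/def2-SVP, gas phase, on that level's own geometries and harmonic frequencies. A barrier with zero-point energy is the electronic barrier plus the change in the energy that vibrations retain at absolute zero. In electronic energy the barrier is 37.4 kcal/mol, with zero-point energy 35.7 kcal/mol: this step's correction comes to -1.7 kcal/mol. 135 steps counted for the class: a median correction of -1.7 kcal/mol, four in five between -2.8 kcal/mol and -1.0 kcal/mol; this step's correction lies inside that range. To estimate a further step of this class, take 1.7 kcal/mol off its electronic barrier and expect to be within 1.1 kcal/mol, as for at least four in five counted steps. Checked on this step itself: 35.7 kcal/mol from the rule, 35.7 kcal/mol from the calculation, a distance of 0.0 kcal/mol, inside the margin.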